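Student: When the imine gives both of its hydrogens to the enol, what moves, in what manner, and how high is the climb?

Tutor: Start with the two molecules as drawn. The enol is `O[CH:6]=[CH2:5]`: C6 carries the hydroxyl group and one hydrogen, and C5 is the methylene end of the double bond. The imine is `CC(C)(C)/[CH:4]=[N:1]/[H]`: C4 carries a tert-butyl group and the hydrogen H4, and it is doubly bonded to N1, which carries H1. The products are `[CH3:5][CH2:6]O` and `CC(C)(C)[C:4]#[N:1]`. Reading one side against the other gives the list of changes. C4-H4 breaks and C6-H4 forms. N1-H1 breaks and C5-H1 forms. C6-C5 drops to a single bond. In the drawn product C4 and N1 are joined by a triple bond. The reacting atoms N1, H1, C5, C6, H4 and C4 close a ring of six atoms at the transition state.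

A forecaster who saw only these structures pictured both hydrogens crossing in one continuous motion. The forecaster reasoned that H1 would move like a proton onto C5. It reasoned that C6 would then take on positive character next to its hydroxyl oxygen, and that H4 would cross like a hydride. Within that second transfer, the forecaster expected the old bond to H4 to loosen before the new one had taken hold. The forecaster thought that such an uneven but continuous motion would pass over one saddle with nothing in between. Since breaking and forming would both be substantial at the top, it guessed a transition state midway along. The forecaster argued that two hydrogens must be passed within one ring, and it expected the barrier to be correspondingly demanding.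

Now walk the path itself. Two conventions come beforehand: unless something else is named, an energy here is an electronic energy at B3LYP-D3(BJ)/def2-SVP in the gas phase, and a barrier is counted from the complex of the two partners, and bond orders are Wiberg bond orders in the IAO basis.

The place to stop is the top, and there all four bonds to the two travelling hydrogens deserve a look: at 45% of the stretch of the path in which the bonds change the electronic energy at B3LYP-D3(BJ)/def2-SVP in the gas phase is 33.5 kcal/mol above the complex of the two partners, with C6-H4 at 1.54 Å (bond order 0.33), C5-H1 at 1.30 Å (0.53), C4-H4 at 1.25 Å (0.60), N1-H1 at 1.39 Å (0.39). The calculation assigns this step a barrier in electronic energy above the complex of the two partners at B3LYP-D3(BJ)/def2-SVP in the gas phase that comes to 33.5 kcal/mol. On the same geometries the second method yields a barrier in electronic energy above the complex of the two partners at ωB97M-V/def2-TZVP//B3LYP-D3(BJ)/def2-SVP in the gas phase that comes to 41.3 kcal/mol. On the height of the climb, the blind forecast of 38.0 kcal/mol for the barrier in electronic energy above the complex of the two partners at B3LYP-D3(BJ)/def2-SVP in the gas phase lies 4.5 kcal/mol over the calculated value.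

Where along the bond changes does this top stand? The blind forecast that the transition state would be central holds: judged by how far the bond changes have come, the transition state is central.

Next look beyond the saddle, on the product side, and ask to which heavy atoms H4 and H1 now belong: at 75% of the stretch of the path in which the bonds change the electronic energy at B3LYP-D3(BJ)/def2-SVP in the gas phase is 13.0 kcal/mol above the complex of the two partners, with C6-H4 at 1.13 Å (bond order 0.85), C5-H1 at 1.09 Å (0.86), C4-H4 at 1.74 Å (0.10), N1-H1 at 1.72 Å (0.09).

What of the two bonds to H4 and their sequence? The blind forecast that C4-H4 would change before C6-H4 along the path stays open: the calculation does not settle it.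

That leaves the manner in which the whole set of bonds changes. The forecast that the path would run in one stage holds: along the path the bonds change in one stage.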